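`C/[N+:6]([CH2-:1])=[CH:8]\C#N.CO[C:9](C)=[CH2:4]`

Two bonds have to be made here, C8-C9 and C1-C4, and this is the reaction that makes them: `C/[N+:6]([CH2-:1])=[CH:8]\C#N.CO[C:9](C)=[CH2:4]>>CO[C@:9]1(C)[C@H:8](C#N)[N:6](C)[CH2:1][CH2:4]1`. The step drawn here, read from left to right, is a 1,3-dipolar cycloaddition of an azomethine ylide to an alkene. And what has to be broken? No bond breaks outright, and C9-C4 and N6-C8 each drop to a single bond.

Now take the two partners in turn. What is the ylide, `[CH2-:1]/[N+:6](C)=[CH:8]/C#N`? Its centre is N6, which carries a formal positive charge and a methyl group. On one side N6 has a single bond to C1, a methylene carbon with a formal negative charge. On the other side N6 has a double bond to C8, and C8 bears one hydrogen and the cyano group. And the alkene, `[CH2:4]=[C:9](C)OC`? Its double bond joins C4, a bare methylene end, to C9, and C9 bears a methoxy group and a methyl group.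

Which atoms meet? You can read that off the labels: the ylide offers its two carbon ends, C1 and C8, and the alkene offers C4 and C9. C1 bonds to the methylene end C4, and C8 bonds to C9, so the carbon with the cyano group ends up joined to the carbon with the methoxy group.

What do you get? The product is `CO[C@@:9]1(C)[CH2:4][CH2:1][N:6](C)[C@H:8]1C#N`, with a new five-membered ring running through N6, C1, C4, C9 and C8. N6 is now a neutral ring nitrogen with its methyl group, and C8 and C9 are both stereocentres as drawn. The transition state of this step has the exo shape. Endo and exo go by the alkene's methyl group here, and not by its ether group.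

Barriers from the separated molecules, in electronic energy, in the gas phase, on geometries optimised at B3LYP-D3(BJ)/def2-SVP. At B3LYP/def2-SVP this step's barrier is 13.1 kcal/mol, at B3LYP-D3(BJ)/def2-SVP 3.6 kcal/mol: a move by -9.5 kcal/mol. That move has a median of -9.1 kcal/mol in its class (61 steps computed alike) and runs from -10.1 kcal/mol to -7.9 kcal/mol in eight of ten: this step lies inside that span. For a next step of this class computed alike: add the class's median to the barrier at B3LYP/def2-SVP and allow for 1.2 kcal/mol: so near the sum came to the barrier at B3LYP-D3(BJ)/def2-SVP in eight of ten or more of these steps. For this step too the sum came within the allowance: 4.0 kcal/mol, 0.4 kcal/mol from its barrier at B3LYP-D3(BJ)/def2-SVP.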